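Question: which bonds change when `[CH2:7]=[CH:4]/[CH:5]=[CH:2]/Br` and `O=C1[CH:6]=[CH:9]CO1` combine to `O=C1OC[C@@H]2CC=C[C@H](Br)[C@H]12`, and how does the computed barrier of this step differ among the levels applied to it?

Two bonds have to be made: C7-C9 forms and C2-C6 forms. None of the bonds of the starting molecules is broken outright. In the bromodiene `Br/[CH:2]=[CH:5]/[CH:4]=[CH2:7]`, C7-C4 drops to a single bond and C5-C2 drops to a single bond, while C4-C5 rises to a double bond. In the lactone `O=C1OC[CH:9]=[CH:6]1`, C9-C6 drops to a single bond. C2 carries the bromine, and C6 stands next to the carbonyl carbon of the lactone. The product therefore holds a new carbocycle joined to the lactone ring along C9-C6. At the saddle point the reacting atoms form a ring of six atoms, and its shape is endo.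

How high is the climb to that saddle point, and what does each other level do to it? The convention comes before any energy: the level is B3LYP-D3(BJ)/def2-SVP in the gas phase and the energies are given in electronic energy, unless something else is named; a barrier is counted from the separated molecules. The saddle point and the minima on both sides were optimised at that level, and every other level is a single point on those geometries.

The shifts come first, with the two levels that share the name of the geometry's own level at the head. In the calculation, going from B3LYP-D3(BJ)/def2-SVP to B3LYP/6-31G(d)//B3LYP-D3(BJ)/def2-SVP, in electronic energy in the gas phase, raises the barrier, counted from the separated molecules, by 11.3 kcal/mol. With the other basis set, going from B3LYP-D3(BJ)/def2-SVP to B3LYP/def2-SVP//B3LYP-D3(BJ)/def2-SVP, in electronic energy in the gas phase, raises the barrier, counted from the separated molecules, by 11.3 kcal/mol. Among the three levels with the triple-zeta basis set, going from B3LYP-D3(BJ)/def2-SVP to M06-2X/def2-TZVP//B3LYP-D3(BJ)/def2-SVP, in electronic energy in the gas phase, raises the barrier, counted from the separated molecules, by 6.5 kcal/mol. Next, going from B3LYP-D3(BJ)/def2-SVP to PBE0-D3(BJ)/def2-TZVP//B3LYP-D3(BJ)/def2-SVP, in electronic energy in the gas phase, raises the barrier, counted from the separated molecules, by 2.0 kcal/mol. For the remaining level, going from B3LYP-D3(BJ)/def2-SVP to ωB97X-D/def2-TZVP//B3LYP-D3(BJ)/def2-SVP, in electronic energy in the gas phase, raises the barrier, counted from the separated molecules, by 8.8 kcal/mol.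

Now the barriers themselves: the barrier in electronic energy above the separated molecules in the gas phase, always with the saddle point and the minima on both sides as optimised at B3LYP-D3(BJ)/def2-SVP, comes to 13.9 kcal/mol at B3LYP-D3(BJ)/def2-SVP, 25.2 kcal/mol at B3LYP/6-31G(d), 25.2 kcal/mol at B3LYP/def2-SVP, 20.4 kcal/mol at M06-2X/def2-TZVP, 15.9 kcal/mol at PBE0-D3(BJ)/def2-TZVP and 22.7 kcal/mol at ωB97X-D/def2-TZVP.

What does the step give back once both bonds are closed? The geometry's own level yields a -42.4 kcal/mol reaction energy in electronic energy between the separate, relaxed molecules of the two sides at B3LYP-D3(BJ)/def2-SVP in the gas phase. The single points start with a -31.1 kcal/mol reaction energy in electronic energy between the separate, relaxed molecules of the two sides at B3LYP/6-31G(d)//B3LYP-D3(BJ)/def2-SVP in the gas phase. Beside it stands a -31.6 kcal/mol reaction energy in electronic energy between the separate, relaxed molecules of the two sides at B3LYP/def2-SVP//B3LYP-D3(BJ)/def2-SVP in the gas phase. Then comes a -39.4 kcal/mol reaction energy in electronic energy between the separate, relaxed molecules of the two sides at M06-2X/def2-TZVP//B3LYP-D3(BJ)/def2-SVP in the gas phase. The computed value after that is a -43.8 kcal/mol reaction energy in electronic energy between the separate, relaxed molecules of the two sides at PBE0-D3(BJ)/def2-TZVP//B3LYP-D3(BJ)/def2-SVP in the gas phase. The series closes with a -40.2 kcal/mol reaction energy in electronic energy between the separate, relaxed molecules of the two sides at ωB97X-D/def2-TZVP//B3LYP-D3(BJ)/def2-SVP in the gas phase.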